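Let us work through this case together. The forecaster could see the structures, the bonds that change, the level, the medium and what was asked; it could see no number of the calculation. You sit in the same seat. Look at the reaction as drawn: `c1c2c(CNCC[N:3](CCC[CH2:4][Br:1])[C@@H]2c2ccc(cc2)Cl)ccc1>>c1ccc2c(c1)[C@@H](c1ccc(Cl)cc1)[N+:3]1(CCNC2)[CH2:4]CCC1.[Br-:1]`. Read left to right, the step is a cyclisation in which an amine expels bromide from its own chain. What can you read off? N3 carries a four-carbon chain that ends in C4, and C4 bears Br1. N3-C4 forms and C4-Br1 breaks. The product holds a new five-membered ring, a positively charged nitrogen and a separate bromide ion.

How high should the barrier be? The forecaster reasoned that the tether should make this closure much easier than the bimolecular version. It thought that a five-membered ring should form with little penalty. It also argued that N3 would be a hindered attacker and that the tether should prevent a collinear approach. It assumed that only the mutual attraction of the developing charges would stabilise them. The forecaster judged the barrier from the balance of these points.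

What about the two bonds at the saddle point? The forecaster expected substantial ionisation there, with C4-Br1 strongly stretched. It reasoned that charge separation would demand strong participation from N3, so N3-C4 should be fairly short. It expected the hindered nitrogen and the bent approach to keep that distance slightly longer than in an unconstrained case.

Now to the calculation. Energies and geometries were taken from OrbMol v2 (a neural network potential). Throughout, the zero is the path's first minimum, with gas-phase free energy (low modes treated after Grimme, 1 atm and 298 K), unless noted. How high is the climb? The calculation shows a barrier of 29.9 kcal/mol. The blind guess of 25.0 kcal/mol for the barrier lies 4.9 kcal/mol under the calculated value. And the step as a whole? Next comes a reaction energy of 14.2 kcal/mol from one end of the path to the other, the products staying together as an ion pair. A single initial conformer lies behind the barrier.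

Now look at the saddle point itself. The bond orders are Wiberg's, from GFN2-xTB. You find an N3-C4 bond order of 0.39 at the saddle point, beside a C4-Br1 bond order of 0.49. What do the lengths say? Take the breaking bond, with C4-Br1 measuring 1.95 Å at the reactant end and then C4-Br1 at 2.55 Å in the transition state. The guess of 2.60 Å for C4-Br1 is 0.05 Å longer than the calculated value. The new bond comes next, with N3-C4 of length 1.52 Å at the end of the path and N3-C4 at 1.98 Å in the transition state. The guess of 2.08 Å for N3-C4 is 0.10 Å longer than the calculated value. The potential imitates ωB97M-V/def2-TZVPD. The reaction energy is uphill only because nothing solvates the ions in the gas phase: in a polar solvent such a ring closure runs downhill, to the ammonium salt.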